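`C[N:2]([N:5]=O)[C:8](=O)[CH3:6]`

Four atoms form the ring in which the bonds change at the saddle point: N2, N5, C6 and C8. In the reactant `C[N:2]([N:5]=O)[C:8](=O)[CH3:6]`, the nitrogen N2 carries three groups: a methyl group, the nitroso nitrogen N5 and the carbonyl carbon C8. C8 in turn holds the methyl carbon C6. The products are `C[N:2]=[C:8]=O` and `O=[N:5][CH3:6]`. Reading from one side of `C[N:2]([N:5]=O)[C:8](=O)[CH3:6]>>C[N:2]=[C:8]=O.O=[N:5][CH3:6]` to the other gives the list of changes. C6-C8 breaks, which frees the methyl group from the carbonyl carbon. C6-N5 forms, which places that methyl group on the nitroso nitrogen. N2-N5 breaks, which separates the two fragments. N2-C8 rises to a double bond, and the carbon C8 is left with two double bonds, one to N2 and one to its oxygen. One bond forms and two break in this single step, and the methyl group travels across the ring from C8 to N5.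

The saddle point and the minima on both sides of it were optimised at B3LYP-D3(BJ)/def2-SVP in the gas phase; the other levels enter as single points on those structures. What is open can be put as questions. How high is the barrier for moving a methyl group while two other bonds of the ring change? How does the reaction energy come out at each level? By how much does the barrier differ when the energy is evaluated at another level?

For all energies one convention applies: barriers are counted from the minimum at the reactant end of the path; unless something else is named they are given in electronic energy, in the gas phase, at B3LYP-D3(BJ)/def2-SVP. For the barrier, the barrier in electronic energy above the minimum at the reactant end of the path in the gas phase, always with the saddle point and the minima on both sides as optimised at B3LYP-D3(BJ)/def2-SVP, comes to 76.8 kcal/mol at B3LYP-D3(BJ)/def2-SVP, 77.0 kcal/mol at B3LYP/def2-SVP and 84.9 kcal/mol at M06-2X/def2-TZVP.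

The reaction energies are taken in the same order of levels. The geometry's own level yields a 20.3 kcal/mol reaction energy in electronic energy between the minima at the two ends of the path at B3LYP-D3(BJ)/def2-SVP in the gas phase. Next comes an 18.8 kcal/mol reaction energy in electronic energy between the minima at the two ends of the path at B3LYP/def2-SVP//B3LYP-D3(BJ)/def2-SVP in the gas phase. The third value is an 18.5 kcal/mol reaction energy in electronic energy between the minima at the two ends of the path at M06-2X/def2-TZVP//B3LYP-D3(BJ)/def2-SVP in the gas phase.

There remain the shifts of the barrier against the geometry's own level. For the first of the single points, going from B3LYP-D3(BJ)/def2-SVP to B3LYP/def2-SVP//B3LYP-D3(BJ)/def2-SVP, in electronic energy in the gas phase, moves the barrier, counted from the minimum at the reactant end of the path, by 0.2 kcal/mol, which counts as about the same. For the second, going from B3LYP-D3(BJ)/def2-SVP to M06-2X/def2-TZVP//B3LYP-D3(BJ)/def2-SVP, in electronic energy in the gas phase, raises the barrier, counted from the minimum at the reactant end of the path, by 8.1 kcal/mol.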